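Start with the ring of atoms in which the bonds change, and read it off the drawn step: `O[CH:4]=[CH2:7].C[C:9](N)=[O:2]>>C[C@@:9]1(N)[O:2][C@@H:4](O)[CH2:7]1`. A carbon-carbon bond forms, a carbon-oxygen bond forms, a carbon-carbon double bond becomes a single bond and a carbon-oxygen double bond becomes a single bond: this step and the other members of its class, steps that start from two molecules, taken from a public data set and computed anew, share this pattern of bonds. The class takes in which changing bonds share an atom and leaves out all else in a structure; in size the members go up to 10 non-hydrogen atoms.

Which atoms make up that ring? You take C4 and C7 from one molecule and C9 and O2 from the other, and at the saddle point these reacting atoms form a ring of four atoms.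

What are the two molecules? On the left you have `[CH2:7]=[CH:4]O`, ethenol, an enol. C4 carries a hydroxyl group and one hydrogen, C7 is a methylene end, and a double bond joins the two. The partner `C[C:9](N)=[O:2]` is acetamide: C9 carries a methyl group and an amino group and is double-bonded to O2.

How do the two pair up? The C9-C7 bond forms, linking the methylene end of the enol to the amide carbon. The O2-C4 bond forms, linking the amide oxygen to the carbon with the hydroxyl group. C4-C7 drops to a single bond, and C9-O2 drops to a single bond.

What is new in `C[C@:9]1(N)[CH2:7][C@H:4](O)[O:2]1`? You now have one molecule with a four-membered ring of one oxygen and three carbons. C9 bears its methyl and amino groups on that ring, C4 bears its hydroxyl group and hydrogen, and both are drawn as stereocentres.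

Both barriers count from the separated molecules, at B3LYP-D3(BJ)/def2-SVP, with geometries and harmonic frequencies of that level, as ideal gases at 298.15 K and 1 atm each; in this class two molecules meet at the saddle point. To reach a free energy of activation the electronic barrier is corrected for zero-point energy, for thermal enthalpy and, through minus the temperature times its change, for entropy. For this step the calculation gives 49.9 kcal/mol in electronic energy and 64.6 kcal/mol in free energy: its correction is +14.7 kcal/mol. Two molecules become one unit at the saddle point, so free motion turns into vibration: the entropy term alone comes to +14.5 kcal/mol. +13.7 kcal/mol is the median correction over 181 of the class's steps, and +12.1 kcal/mol to +15.3 kcal/mol holds four in five of them; the step told here lies inside that range. With only the electronic barrier of a further step in hand: add 13.7 kcal/mol, keep 1.6 kcal/mol as margin; at least four of five counted steps lay inside. Here: 49.9 kcal/mol plus 13.7 kcal/mol makes 63.6 kcal/mol, against 64.6 kcal/mol computed: 1.0 kcal/mol apart, inside the margin.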